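`[CH:5]#[N+:2][O-:1].CC[C:6](C)=[S:4]`

The ring of atoms in which the bonds change has five members, O1, N2, C5, S4 and C6, in the reaction `[CH:5]#[N+:2][O-:1].CC[C:6](C)=[S:4]>>CC[C@@:6]1(C)[O:1][N:2]=[CH:5][S:4]1`. As drawn, from left to right, this step is a 1,3-dipolar cycloaddition of a nitrile oxide to a thiocarbonyl group. On the left stands the nitrile oxide `[CH:5]#[N+:2][O-:1]`, its carbon C5 carrying one hydrogen, with the formal positive charge on N2 and the formal negative charge on O1. Its partner is the thioketone `CC[C:6](C)=[S:4]`, in which the thiocarbonyl carbon C6 bears a methyl and an ethyl group and S4 is the doubly bonded sulfur. On the right stands one molecule, `CC[C@@:6]1(C)[O:1][N:2]=[CH:5][S:4]1`, a neutral five-membered ring. Two bonds are new on the product side: C5-S4 joins the carbon of the nitrile oxide to the sulfur, and O1-C6 joins its oxygen to the thiocarbonyl carbon. No bonded pair of atoms on the left is parted on the right. C5-N2 drops to a double bond, and S4-C6 drops to a single bond. The formal charges on N2 and O1 are absent from the product. C6, bonded to O1 and S4 beside its methyl and ethyl groups, is a stereocentre, drawn with one configuration. Energies, geometries and harmonic frequencies alike come from B3LYP-D3(BJ)/def2-SVP, gas phase; in this class two molecules become one; the two reaction energies told here are taken between the separate, relaxed molecules of the two sides, as the product side's energy less the reactant side's; each species counts as an ideal gas at 1 atm, 298.15 K. For this step the calculation gives a reaction energy of -42.2 kcal/mol in electronic energy and of -25.8 kcal/mol in free energy: its correction is +16.4 kcal/mol. Two molecules end as one, so free motion has turned into vibration: the entropy term alone comes to +14.0 kcal/mol; the rest of the correction, +2.4 kcal/mol, is zero-point energy and thermal enthalpy. Class aside, over 22,021 computed steps in which two molecules become one, none larger than 28 non-hydrogen atoms, around a median of +18.1 kcal/mol, four in five of the corrections lie from +16.1 kcal/mol to +19.7 kcal/mol; for a step whose class is not counted, that gives: electronic reaction energy plus 18.1 kcal/mol, margin 2.0 kcal/mol. That margin comes from the classes counted, most of them cycloadditions, and does not hold for every class: many steps that join two molecules add only about 15 kcal/mol. Within the class, over 71 counted steps, the correction has its median at +16.5 kcal/mol; +15.3 kcal/mol to +18.0 kcal/mol holds four of five; this step's own correction lies inside that range. For a further step of the class: add 16.5 kcal/mol to its electronic reaction energy to obtain the one in free energy; margin 1.5 kcal/mol, that range's farthest reach from its median; neither margin says how accurate a reaction energy is at this level: each measures the spread of the correction. For this step the count of molecules alone leads to -24.1 kcal/mol, the calculation to -25.8 kcal/mol: a gap of 1.7 kcal/mol, inside the count's margin of 2.0 kcal/mol. By the class's rule the estimate is -42.2 kcal/mol plus 16.5 kcal/mol, or -25.7 kcal/mol: a gap of 0.1 kcal/mol to the computed -25.8 kcal/mol, inside that rule's margin of 1.5 kcal/mol; the nearer estimate is the class's.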